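`[RhH:3]<-1(<-[CH:1](=[CH2:2]1)CN1CC[C@@H](CNc2c3ccc(cc3ncc2)Cl)C(C1)(C)C)(<-[C-]#[O+])(<-[P](C(C)C)(C(C)C)C(C)C)<-[C-]#[O+]`

A: Start with what stays the same on both sides: the quinoline with its chlorine, the amino link from that quinoline to a methylene, and the six-membered nitrogen ring carrying that methylene on one carbon and two methyl groups on the next.

B: The phosphine and both carbonyls also stay on the metal, and the ring nitrogen stays tied through one methylene to C1. Here is the whole step: `[RhH:3]<-1(<-[CH:1](=[CH2:2]1)CN1CC[C@@H](CNc2c3ccc(cc3ncc2)Cl)C(C1)(C)C)(<-[C-]#[O+])(<-[P](C(C)C)(C(C)C)C(C)C)<-[C-]#[O+]>>[Rh:3](<-[P](C(C)C)(C(C)C)C(C)C)(<-[C-]#[O+])([C@H:1](CN1CC[C@H](C(C)(C)C1)CNc1ccnc2cc(ccc12)Cl)[CH3:2])<-[C-]#[O+]`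

A: In kind, the step is an insertion of an alkene into a rhodium-hydrogen bond that gives the branched alkyl.

B: Let us read the drawing first and take the numbers after that.

A: The origin of energies and geometries is a neural network potential named OrbMol v2.

B: What does the metal carry?

A: At the start Rh3 carries triisopropylphosphine and two carbon monoxide ligands. H3 also sits on Rh3, and the alkene holds on side-on through C1 and C2. The quinoline nitrogen and the ring nitrogen stay away from the metal.

B: Which atoms move?

A: In the drawing C2-H3 forms while Rh3-H3 and Rh3-C2 break. C1 keeps its tie to Rh3 and ends as a carbon carrying the metal, the methylene arm and C2, which is now a methyl group.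

B: The drawing leaves some questions open. Does the alkene have to turn before H3 can move? How far has H3 gone towards C2 at the top of the path? How tall is the climb?

A: The alkene starts turned across the bond from Rh3 to H3 and must line up on the way.

B: Now the shape, point by point, with H3 as the moving atom.

A: In the reactant form Rh3-H3 is 1.56 Å, at the saddle point 1.61 Å. C2-H3 is 1.63 Å in the transition state and 1.09 Å in the product form.

B: And the carbons that hold the metal?

A: At the transition state Rh3-C2 measures 2.24 Å. Rh3-C1 reads 2.13 Å in the transition state. At the transition state C1-C2 measures 1.43 Å; it is 1.39 Å in the reactant form and 1.54 Å in the product form.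

B: What do the angles among Rh3, C1, C2 and H3 look like?

A: At the saddle point the angle C1-Rh3-H3 comes to 78°, and the angle Rh3-H3-C2 measures 87° at the saddle.

B: On to the energies.

A: OrbMol v2 aims to copy ωB97M-V/def2-TZVPD; a small network trained at that level on similar steps corrected its electronic energies.

B: Then give me the profile from the beginning.

A: The zero is the starting minimum, in gas-phase electronic energy.

B: The path crosses a barrier that comes to 14.3 kcal/mol.

A: The path was traced from one initial conformer.

B: The step ends 6.4 kcal/mol below its start. The alkyl complex faces an activation barrier of 20.7 kcal/mol for the way back.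

A: Keep the frame of these figures in view. The electronic energies hold no zero-point energy, and a hydrogen moves in this step. Forms with the ligands rearranged were not computed.

B: One last note on where the step sits.

A: This is one step of the cycle, from a complex taken as formed.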